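What could the forecaster see, and what not? It had the drawn structures, the list of bonds that change, the level and the medium. It had no number from the calculation. I start from the same place.

I name the molecules. By the labels, partner A is `C[CH2:1][CH2:5]N`, which bears C1, C5, H1 and H5, and partner B is `[CH2:3]=[C:9](N)O`, which bears C3 and C9. The whole step is `N[C:9](O)=[CH2:3].C[CH2:1][CH2:5]N>>C/[CH:1]=[CH:5]\N.N[CH:9](O)[CH3:3]`. I read the changes off the drawing. H5-C5 breaks. H1-C1 breaks. C9-H5 forms. C3-H1 forms. C5-C1 rises to a double bond. C9-C3 drops to a single bond. The reacting atoms close a ring of six atoms at the saddle point. The products are `C/[CH:1]=[CH:5]\N` and `[CH3:3][CH:9](N)O`. I note the groups. C5 bears an amino group. C1 bears a methyl group. C9 bears an amino group and a hydroxyl group. C3 is a terminal methylene end.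

Now the forecaster's reasoning, kept short. The forecaster pictured a single cyclic transfer of two hydrogens from one carbon pair to another. It reasoned that the whole cost would be paid in one transition state. The forecaster argued that carbon-hydrogen bonds are strong and unpolarized, so the barrier should be high. It thought that the two hydrogens would have to travel in a constrained arrangement, which should add to the cost. The forecaster judged that the substituents would help only a little. It reasoned that the amino group on the donor carbon would weaken the bond to the migrating hydrogen slightly. The forecaster thought that the methyl group would give hardly any help. It assumed that the driving force would be small, so the transition state should sit near the middle of the path. The forecaster expected the migrating hydrogen to lie about equally distant from its old carbon and its new one. Both distances were expected to be stretched beyond a normal carbon-hydrogen bond.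

I commit to that and move to the calculation. Geometry comes before energy. I take H5. At the start, the optimised structure has an H5-C5 distance of 1.11 Å at the reactant end of the path. At the saddle point I find an H5-C5 distance of 1.47 Å at the transition state. On this breaking bond, the forecast of 1.38 Å for H5-C5 was 0.09 Å too short, which counts as a hit. Then the other side of the same hydrogen. The saddle point shows a C9-H5 distance of 1.27 Å. The forecast of 1.42 Å for C9-H5 was 0.15 Å too long, which counts as a hit. The second hydrogen is H1, and the computed geometry has an H1-C1 distance of 1.25 Å and a C3-H1 distance of 1.58 Å.

How far have the bonds come? I need a convention: the charges are IAO charges and the bond orders are of Wiberg's kind, in the IAO basis, at B3LYP-D3(BJ)/def2-SVP. For the two bonds of H5, H5-C5 stands at 60% of its change in bond order at the transition state, and C9-H5 stands at 59% of its change in bond order. For the two bonds of H1, H1-C1 stands at 34% of its change in bond order, and C3-H1 stands at 33% of its change in bond order. Over the set, the four forming and breaking bonds have made 47% of their change in bond order on average. The two carbon pairs come in as C5-C1 with a bond order of 1.21 and C9-C3 with a bond order of 1.29. As to where the saddle point lies on the path, the blind forecast that the transition state would be central holds: the saddle point is central.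

What does each molecule pay? I fix the energy convention here: barriers are counted from the complex of the two partners; unless something else is named they are given in electronic energy, in the gas phase, at ωB97M-V/def2-TZVP//B3LYP-D3(BJ)/def2-SVP. In the split of the energy, the 48.2 kcal/mol of electronic energy to distort partner A, the 30.8 kcal/mol of electronic energy to distort partner B and the electronic interaction energy of -29.8 kcal/mol between them add up to the barrier of 49.2 kcal/mol in electronic energy above the separated molecules at B3LYP-D3(BJ)/def2-SVP in the gas phase. Between the ends of the path I note a reaction energy in electronic energy between the minima at the two ends of the path at ωB97M-V/def2-TZVP//B3LYP-D3(BJ)/def2-SVP in the gas phase that comes to -1.5 kcal/mol.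

One question is left. How high is the climb from the complex? The calculation gives a barrier of 63.1 kcal/mol in electronic energy above the complex of the two partners at ωB97M-V/def2-TZVP//B3LYP-D3(BJ)/def2-SVP in the gas phase. Against that number, the blind forecast of 52.0 kcal/mol for the barrier in electronic energy above the complex of the two partners at ωB97M-V/def2-TZVP//B3LYP-D3(BJ)/def2-SVP in the gas phase was 11.1 kcal/mol too low.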